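Question: for the rearrangement of `[CH2:9]=[CH:7][CH2:10][O:3][c:1]1[cH:2][cH:4][cH:11]c(N(C)C)c1` to `C=CC[C@@H]1C=CC(N(C)C)=CC1=O`, how high is the barrier, how long are the two reacting bonds at the saddle point, and where on the path does that saddle point lie?

A forecaster was handed the two structures, the bonds that change, the level, the medium and the question. It saw nothing of the calculation itself. What the drawings show is open to anyone. The reactant is a benzene ring that bears an allyloxy group on C1 and a dimethylamino group two ring positions away. With labels the step reads `CN(C)c1c[c:1]([O:3][CH2:10][CH:7]=[CH2:9])[cH:2][cH:4][cH:11]1>>CN(C)C1=C[C:1](=[O:3])[C@H:2]([CH2:9][CH:7]=[CH2:10])[CH:4]=[CH:11]1`. O3-C10 breaks. C2-C9 forms. C1-O3 rises to a double bond, and the oxygen of the ether ends as a ketone oxygen. The double bond of the allyl group moves over within the chain: C7-C9 drops to a single bond, and C10-C7 rises to a double bond. C2 carries four single bonds in the product, so the six-membered carbon ring is drawn there as a dienone. The path asked about is the chair one.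

The forecaster reasoned that the dimethylamino group stands opposite C2 in the ring and should support the end where the new bond is made. It expected some negative character to gather on the oxygen and some positive character on the allyl part, and it thought that the nitrogen would steady this a little. The forecaster argued that the cyclic conjugation of the benzene ring would have to be given up before the ketone is there, so the climb should stay costly in spite of that help. For the geometry the forecaster pictured the carbon-oxygen bond as stretched and the new carbon-carbon bond as still the longer of the two distances. It expected a saddle point in the middle of the path.

Now the calculation, beginning with the geometry. The new bond starts as an open gap between ring and allyl end, and the optimised saddle point has C2-C9 at 2.20 Å at the transition state; for scale, the finished bond shows C2-C9 at 1.56 Å at the product end of the path. On this distance, the blind forecast of 2.18 Å for C2-C9 at the transition state is 0.02 Å shorter than the calculated value and counts as a hit. The ether bond is the other one to look at. The path begins with O3-C10 at 1.42 Å at the reactant end of the path, and the saddle point has O3-C10 at 2.06 Å at the transition state. The forecast of 1.98 Å for O3-C10 is 0.08 Å shorter than the calculated value and counts as a hit.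

Lengths tell where the atoms stand; how much bonding is left between them is a separate question. A word on terms: by bond order is meant the Wiberg bond order in the IAO basis, by charge the IAO charge, at B3LYP-D3(BJ)/def2-SVP. The two reacting bonds come out with a C2-C9 bond order of 0.37 at the transition state and an O3-C10 bond order of 0.33. Within the allyl chain the calculation finds a C10-C7 bond order of 1.49 and a C7-C9 bond order of 1.44. At the oxygen end there is a C1-O3 bond order of 1.39. Counted as shares of the whole change, C2-C9 has made 39% of its change in bond order, and O3-C10 has made 66% of its change in bond order. The same measure says that on average the two forming and breaking bonds stand at 52% of their change in bond order. As to the place of the saddle point on the path, the blind forecast that the transition state would be central holds: the saddle point is central.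

What remains is the height of the climb. For the energies, the level is B3LYP-D3(BJ)/def2-TZVP//B3LYP-D3(BJ)/def2-SVP in the gas phase and the energies are given in electronic energy, unless something else is named; a barrier is counted from the reactant at its lowest located minimum. The two sides of the step are separated by a reaction energy of 3.0 kcal/mol in electronic energy between the separate, relaxed molecules of the two sides at B3LYP-D3(BJ)/def2-TZVP//B3LYP-D3(BJ)/def2-SVP in the gas phase. The saddle point itself stands as a 30.8 kcal/mol barrier in electronic energy above the reactant at its lowest located minimum at B3LYP-D3(BJ)/def2-TZVP//B3LYP-D3(BJ)/def2-SVP in the gas phase. Against that value, the blind forecast of 30.0 kcal/mol for the barrier in electronic energy above the reactant at its lowest located minimum at B3LYP-D3(BJ)/def2-TZVP//B3LYP-D3(BJ)/def2-SVP in the gas phase lies 0.8 kcal/mol under the calculated value and counts as a hit. This step's barrier is better taken from ωB97M-V/def2-TZVP, which on the same geometries gives 38.7 kcal/mol.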